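`CN1CCN(Cc2nnc(-c3cc[c:1]([Br:4])cc3)o2)CC1.[Cu:3]<-1([N:2]2C(=O)CCC2)<-[n]2ccccc2-c2cccc[n]21`

On both sides of this step the bipyridine stays on Cu3, the pyrrolidinone ring stays on the metal through N2, and the aryl tail keeps its oxadiazole, methylene link and methylpiperazine. Here is the whole step, with the aryl bromide and the copper complex as the partners: `CN1CCN(Cc2nnc(-c3cc[c:1]([Br:4])cc3)o2)CC1.[Cu:3]<-1([N:2]2C(=O)CCC2)<-[n]2ccccc2-c2cccc[n]21>>[Cu:3]<-1(<-[n]2c(cccc2)-c2[n]1cccc2)([c:1]1ccc(cc1)-c1nnc(o1)CN1CCN(C)CC1)([N:2]1CCCC1=O)[Br:4]`

The source of coordinates and energies is a neural network potential named OrbMol v2. Reading the partners first, C1 belongs to a benzene ring and carries Br4, and the oxadiazole sits para to it on that ring. A methylene joins the oxadiazole to a piperazine nitrogen, and the other piperazine nitrogen carries a methyl group. On the metal side, the ligands on Cu3 at the start include bipyridine and a deprotonated pyrrolidinone. In kind, the step is an oxidative addition of an aryl halide to a neutral copper complex. In the drawing Cu3-C1 and Cu3-Br4 form, and C1-Br4 breaks. The carbonyl of the pyrrolidinone stays in its ring beside N2 throughout.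

The drawing leaves some things open. What spin does the complex carry? The complex was taken as a singlet throughout. Where does the aryl bromide sit before anything happens? At the start the two drawn molecules form a single complex, and at the start the aryl halide lies beside the complex and is not bound to Cu3, so the barrier holds its whole approach. How far has the break gone at the top of the barrier? C1-Br4 is 1.90 Å in the starting form, 2.32 Å at the top of the barrier and 2.86 Å in the final form. What about the contacts to the metal? Cu3-C1 goes from 1.99 Å at the top of the barrier to 1.90 Å in the final form. Cu3-Br4 is 2.34 Å at the top of the barrier and 2.30 Å in the final form. Cu3-N2 is 1.98 Å at the top of the barrier and 1.91 Å in the final form. And how do the angles at the metal look? At the top of the barrier the angle C1-Cu3-Br4 is 64°, in the final form 85°, and at the top of the barrier the angle N2-Cu3-C1 is 101°, in the final form 88°.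

Now for the energies. OrbMol v2 imitates ωB97M-V/def2-TZVPD, and a small network taught at that level on similar steps corrected its electronic energies. That settles the method, and the scale comes next. Gas-phase electronic energy is meant, counted from the starting form. The path passes through a saddle point 33.2 kcal/mol above the start. A single conformer and arrangement of the partners was followed, and a lower one may exist. Counted from the start, the final form is 31.1 kcal/mol higher. How deep is the final form? It sits behind a return barrier of 2.1 kcal/mol. In one direction, forward or back, the barrier lies near the error of the method. At the end of this step one nitrogen of the chelating ligand is held only loosely by copper.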